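`COC(=O)[C:3](C#N)=[N+:5]=[N-:7].CS[C:6]#[CH:2]`

Let us start with the bonds. C3-C2 forms and N7-C6 forms; these are the two new bonds. On the board we have the diazo compound `COC(=O)[C:3](C#N)=[N+:5]=[N-:7]`, where C3 carries a methyl ester group and a cyano group and is joined through N5 to the terminal N7. Next to it stands the alkyne `CS[C:6]#[CH:2]`, with a methylthio group on C6 and a hydrogen on C2. Carbon meets carbon and nitrogen meets the sulfur-bearing carbon, so a ring closes and we arrive at `COC(=O)[C@:3]1(C#N)[N:5]=[N:7][C:6](SC)=[CH:2]1`. Within the diazo unit C3-N5 drops to a single bond, and in the alkyne C2-C6 drops to a double bond. At the saddle point the reacting atoms form a ring of five atoms, with the ester carbonyl group s-trans to the C3-N5 bond.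

We locate that saddle point, and the minima on both sides of it, at B3LYP-D3(BJ)/def2-SVP in the gas phase. Every other level we look at is a single point on those structures. Now the questions. How high is the barrier at the geometry's own level? What does each of the other levels give for it? And how exothermic is the ring closure at each of them?

We need a convention before any energy goes on the board: unless something else is named, an energy here is an electronic energy at B3LYP-D3(BJ)/def2-SVP in the gas phase, and a barrier is counted from the separated molecules.

For the climb to the saddle point, keeping the structures of the saddle point and of the minima on both sides as B3LYP-D3(BJ)/def2-SVP gave them, the barrier in electronic energy above the separated molecules in the gas phase is 14.4 kcal/mol at B3LYP-D3(BJ)/def2-SVP, 19.8 kcal/mol at B3LYP/6-31G(d), 17.4 kcal/mol at M06-2X/6-31G(d), 13.8 kcal/mol at PBE0-D3(BJ)/def2-SVP and 20.2 kcal/mol at ωB97X-D/6-311+G(d,p).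

Next we turn to the other side of the step. At the geometry's own level we get a reaction energy in electronic energy between the separate, relaxed molecules of the two sides at B3LYP-D3(BJ)/def2-SVP in the gas phase that comes to -40.3 kcal/mol. Beside it we note a reaction energy in electronic energy between the separate, relaxed molecules of the two sides at B3LYP/6-31G(d)//B3LYP-D3(BJ)/def2-SVP in the gas phase that comes to -37.2 kcal/mol. Then we write down a reaction energy in electronic energy between the separate, relaxed molecules of the two sides at M06-2X/6-31G(d)//B3LYP-D3(BJ)/def2-SVP in the gas phase that comes to -45.7 kcal/mol. The next line on the board holds a reaction energy in electronic energy between the separate, relaxed molecules of the two sides at PBE0-D3(BJ)/def2-SVP//B3LYP-D3(BJ)/def2-SVP in the gas phase that comes to -48.2 kcal/mol. The list closes with a reaction energy in electronic energy between the separate, relaxed molecules of the two sides at ωB97X-D/6-311+G(d,p)//B3LYP-D3(BJ)/def2-SVP in the gas phase that comes to -42.6 kcal/mol.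

Now we set each barrier against that of the geometry's own level, keeping the order of levels. Going from B3LYP-D3(BJ)/def2-SVP to B3LYP/6-31G(d)//B3LYP-D3(BJ)/def2-SVP, in electronic energy in the gas phase, raises the barrier, counted from the separated molecules, by 5.4 kcal/mol. Going from B3LYP-D3(BJ)/def2-SVP to M06-2X/6-31G(d)//B3LYP-D3(BJ)/def2-SVP, in electronic energy in the gas phase, raises the barrier, counted from the separated molecules, by 3.0 kcal/mol. Going from B3LYP-D3(BJ)/def2-SVP to PBE0-D3(BJ)/def2-SVP//B3LYP-D3(BJ)/def2-SVP, in electronic energy in the gas phase, moves the barrier, counted from the separated molecules, by 0.6 kcal/mol, which counts as about the same. Going from B3LYP-D3(BJ)/def2-SVP to ωB97X-D/6-311+G(d,p)//B3LYP-D3(BJ)/def2-SVP, in electronic energy in the gas phase, raises the barrier, counted from the separated molecules, by 5.8 kcal/mol.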